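Trust only the drawing at this stage. The molecule `O=c1o[cH:7][cH:5][cH:10][cH:2]1` is a six-membered ring holding one oxygen atom and a carbonyl group. Within it, C7 is bonded to the ring oxygen, and C2 is bonded to the carbonyl carbon. Between these two atoms run C10 and C5, in the order C2, C10, C5, C7, and each of the four bears one hydrogen. The partner `C[N:3](C)/[CH:4]=[CH:8]/C=O` is a short open chain. There, C4 carries N3 with its two methyl groups, and C8 carries the formyl group. The whole change, as drawn, is `O=c1o[cH:7][cH:5][cH:10][cH:2]1.C[N:3](C)/[CH:4]=[CH:8]/C=O>>C[N:3](C)[C@H:4]1[C@H:2]2C(=O)O[C@H:7]([CH:5]=[CH:10]2)[C@@H:8]1C=O`. The step drawn here, read from left to right, is a Diels-Alder reaction of a 2-pyrone with an alkene.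

The labels show the new connections: C2 joins C4, and C7 joins C8. Two bonds form, C2-C4 and C7-C8. C4-C8 drops to a single bond, C10-C5 rises to a double bond, and C2-C10 and C5-C7 each drop to a single bond. In the drawn product the carbonyl carbon and the ring oxygen still link C2 and C7, N3 stays on C4, and the formyl group stays on C8. That much the drawing gives. Everything past it comes from the calculation, whose terms need stating. The level is B3LYP-D3(BJ)/def2-SVP in the gas phase and the energies are given in electronic energy, unless something else is named; a barrier is counted from the complex of the two partners. By bond order is meant the Wiberg bond order in the IAO basis.

Where does the transition state lie? The transition state comes at 36% of the stretch of the path in which the bonds change. What do C2-C4 and C7-C8 look like at that place? At 36% of the stretch of the path in which the bonds change the electronic energy at B3LYP-D3(BJ)/def2-SVP in the gas phase is 27.8 kcal/mol above the complex of the two partners, with C2-C4 at 2.73 Å (bond order 0.17), C7-C8 at 1.80 Å (0.66). How high is that climb when stated as a barrier? The calculation arrives at a barrier in electronic energy above the complex of the two partners at B3LYP-D3(BJ)/def2-SVP in the gas phase that comes to 27.8 kcal/mol. Beside it stands a barrier in electronic energy above the complex of the two partners at ωB97M-V/def2-TZVP//B3LYP-D3(BJ)/def2-SVP in the gas phase that comes to 28.5 kcal/mol.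

The shape of the transition state is s-cis: the carbonyl group on C8 has its oxygen on the same side of its bond to C8 as the double bond C4-C8. Is one of the two new bonds ahead of the other at this saddle point? At the transition state, C2-C4 is less advanced than C7-C8. And how much of their change have the two forming bonds made by then? The two forming bonds have made 44% of their change in bond order at the transition state, on average: by that measure (under 40% early, over 60% late) it is central; where it lies on the way, in per cent of the stretch, is another measure.

One saddle point proves little about sequence, so the whole stretch needs asking. Do C7-C8 and C2-C4 change together, or one after the other? Along the path C7-C8 changes before C2-C4. Where does each of them reach its midpoint? C7-C8 is half changed at 28% of the stretch of the path in which the bonds change, and C2-C4 is half changed at 73% of that stretch. Along the path the bonds change in one stage.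

What then of C2-C4? At 75% of the stretch of the path in which the bonds change the electronic energy at B3LYP-D3(BJ)/def2-SVP in the gas phase is 24.1 kcal/mol above the complex of the two partners, with C2-C4 at 2.14 Å (bond order 0.48), C7-C8 at 1.60 Å (0.89). The point at 75% of that stretch is not the path's end: its energy stands 17.8 kcal/mol above the minimum at the product end of the path. The step as drawn carries a reaction energy of 6.3 kcal/mol in electronic energy between the minima at the two ends of the path at B3LYP-D3(BJ)/def2-SVP in the gas phase. On the same geometries the more reliable ωB97M-V/def2-TZVP gives this step a reaction energy of -4.3 kcal/mol. Whether the step is uphill or downhill therefore depends on the level.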